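The question is how high the barrier of the step `C[OH:9].[H]/N=[C:2](/C)[C:8](=C)N=C>>C=N[CH:8]=C.[H]/N=[C:2](/C)[O:9]C` is and what its transition state looks like.

The forecaster thought of a four-center exchange around the square that O9 and H9 make with C8 and C2. Partner A is `C[OH:9]`, which bears H9 and O9, and partner B is `[H]/N=[C:2](/C)[C:8](=C)N=C`, which bears C2 and C8. In the drawing, C2 carries a methyl group and an imine nitrogen with its hydrogen, and C8 carries a methylene end and the nitrogen of a second imine. The bonds C8-H9 and C2-O9 form, while O9-H9 and C2-C8 break.

The forecaster reasoned that such a square would be poorly aligned. It reasoned that the hydrogen would have to go to a carbon and not to a heteroatom. The forecaster argued that the oxygen would meet a trigonal carbon with its pi system already engaged with the imine nitrogen. It expected the carbon-carbon single bond to break essentially without assistance. The imine nitrogen on C2 would accept some electron density as the oxygen binds. The methylene end and the imine nitrogen on C8 should help the fragmentation along. The forecaster judged that the product side would offer no strong favour to the barrier. The forecaster guessed a value for the barrier from these demands.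

The forecaster reasoned that the hardest event would be the breaking of the carbon-carbon bond. The forecaster concluded that the transition state would be late. It expected both C2-C8 and O9-H9 to be stretched there and guessed a length for each.

The energies come next, and the level is ωB97M-V/def2-TZVP//B3LYP-D3(BJ)/def2-SVP in the gas phase and the energies are given in electronic energy, unless something else is named; a barrier is counted from the complex of the two partners. The overall exchange comes with a reaction energy in electronic energy between the minima at the two ends of the path at ωB97M-V/def2-TZVP//B3LYP-D3(BJ)/def2-SVP in the gas phase that comes to 1.9 kcal/mol. The step itself requires a barrier in electronic energy above the complex of the two partners at ωB97M-V/def2-TZVP//B3LYP-D3(BJ)/def2-SVP in the gas phase that comes to 81.8 kcal/mol. The blind forecast of 48.0 kcal/mol for the barrier in electronic energy above the complex of the two partners at ωB97M-V/def2-TZVP//B3LYP-D3(BJ)/def2-SVP in the gas phase came out 33.8 kcal/mol too low.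

The geometry answers the second part of the question. The hydroxyl bond runs from O9-H9 at 0.97 Å at the reactant end of the path to O9-H9 at 1.14 Å at the transition state. The forecast of 1.30 Å for O9-H9 came out 0.16 Å too long.

The carbon-carbon bond of partner B goes from C2-C8 at 1.50 Å at the reactant end of the path to C2-C8 at 2.19 Å at the transition state. The forecast of 2.05 Å for C2-C8 came out 0.14 Å too short, which counts as a hit.

The new bond to hydrogen has C8-H9 at 1.48 Å and reaches C8-H9 at 1.10 Å at the product end of the path. The carbon-oxygen bond shows C2-O9 at 1.81 Å at the transition state and ends with C2-O9 at 1.37 Å at the product end of the path.

Bond orders give the remaining measure of the saddle point, and bond orders are Wiberg bond orders in the IAO basis and charges are IAO charges, at B3LYP-D3(BJ)/def2-SVP. On the two bonds that break, the bond order of O9-H9 at the transition state, 0.49, is larger than that of C2-C8, 0.29. On the two bonds that form, the bond order of C2-O9 at the transition state, 0.46, is larger than that of C8-H9, 0.32. Charge passes between the molecules as well: partner A has given up 0.09 e of charge at the transition state, and partner B has taken up 0.09 e of charge at the transition state.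

How far has each bond come? C2-C8 has made 72% of its change in bond order at the transition state, and O9-H9 has made 40% of its change in bond order. For the new bonds, C8-H9 has made 34% of its change in bond order, and C2-O9 has made 45% of its change in bond order. The four forming and breaking bonds have made 48% of their change in bond order on average. The blind forecast that the transition state would be late does not hold: the transition state is central.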